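The ring of atoms in which the bonds change has five members in `CC[C:2](C(=O)OC)=[N+:4]=[N-:9].c1cc([C:1]#[CH:7])ccn1>>CC[C@:2]1(C(=O)OC)[N:4]=[N:9][CH:7]=[C:1]1c1ccncc1`: C2, N4 and N9 come from the first molecule, C1 and C7 from the second. The first molecule is a diazo compound. Its carbon C2 bears an ethyl group and a methyl ester group, whose carbonyl carbon is bonded directly to C2, and carries a double bond to N4. N4 is the central nitrogen, with a formal positive charge, and the terminal nitrogen N9 has a formal negative charge. The second molecule is an alkyne with a pyridine ring. Its carbon C1 is bonded to the ring carbon opposite the ring nitrogen, and its carbon C7 bears one hydrogen. Two bonds form between the molecules: C2-C1 joins the carbon end of the diazo group to the substituted alkyne carbon, and N9-C7 joins the terminal nitrogen to the alkyne carbon that bears the hydrogen. C2-N4 drops to a single bond, and C1-C7 drops to a double bond. The product holds a new five-membered ring, and the formal charges on N4 and N9 are gone. C2 now has four single bonds, to the ethyl group, the ester group, N4 and C1.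

The numbers of 44 reactions of our own computing, each, as drawn, a 1,3-dipolar cycloaddition of a diazo compound to an alkyne, stand together on a card (a summary in numbers, counted over reactions of one class) of this reaction's class; without exception they pair a diazo compound with a terminal alkyne; where a reaction has more than one path, the card counts the one that bonds the substituted carbon of the alkyne to the carbon end of the dipole. The setting: electronic energy, ωB97M-V/def2-TZVP//B3LYP-D3(BJ)/def2-SVP, the gas phase; a barrier is measured from the separated molecules. 15.3 kcal/mol is the card's median barrier, and 12.3 kcal/mol to 18.8 kcal/mol holds eight of ten of its barriers. Tried on its own members, each left out in turn, the median of the others misses the calculated barrier by 2.6 kcal/mol on the mean; 55% of these estimates lie within two kcal/mol. Without this reaction in the count the card's median, its estimate, is 15.0 kcal/mol. Computed for this reaction itself, the barrier is 16.7 kcal/mol. This reaction's barrier falls inside the span of eight of ten of the card's barriers. The estimate came out 1.7 kcal/mol too low, a miss smaller than the card's mean error of 2.6 kcal/mol. At the saddle point, for C2-C1 the card's middle eight tenths run from 2.24 Å to 2.34 Å, the card's estimate is 2.27 Å, the calculated length 2.34 Å; for N9-C7 the card's middle eight tenths run from 2.12 Å to 2.33 Å, the card's estimate is 2.30 Å, the calculated length 2.09 Å.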